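Which bonds change in this five-membered sulfur ring, and what barrier does the calculation give for the step?

Start with the groups on and beside the reacting atoms in `COC[C:6]1=[CH:5][C@H:8](c2ccccc2)[S:7](=O)(=O)[CH2:3]1>>COC[C:6](/[CH:5]=[CH:8]/c1ccccc1)=[CH2:3].O=[S:7]=O`. S7 carries two oxygens, each drawn double, and lies in the ring between C8 and C3. C8 bears a phenyl group and one hydrogen and is a stereocentre as drawn. C3 is a methylene carbon. C5 carries one hydrogen, and C6 carries a methoxymethyl group.

The step drawn here, read from left to right, is a cheletropic loss of sulfur dioxide from a 3-sulfolene to a diene.

The reactant is a five-membered ring of C6, C5, C8, S7 and C3, with C5-C6 drawn as its double bond. C3 and C8 are the two carbons bonded to S7, and they stand at the ends of the four-carbon chain C3, C6, C5, C8. In the step, C8-S7 breaks and C3-S7 breaks, and S7 leaves with its two oxygens as sulfur dioxide, `O=S=O`. C8-C5 rises to a double bond, C6-C3 rises to a double bond, and C5-C6 drops to a single bond. The diene `[CH2:3]=[C:6](/[CH:5]=[CH:8]/c1ccccc1)COC` is open-chain, with C3 as its terminal methylene carbon and the C8-C5 double bond drawn trans. C8 is a stereocentre in the reactant and none in the diene.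

Nothing was optimised in a solvent model: the gas-phase geometries are kept, and the energy in such a model is computed on them as they are; the zero of every barrier is the reactant at its lowest located minimum; every barrier here is an electronic energy at B3LYP-D3(BJ)/def2-SVP.

This step's barrier is 15.2 kcal/mol in the gas phase and 15.6 kcal/mol in a conductor-like polarizable continuum model of toluene; the shift with the change of medium is +0.4 kcal/mol.

With 494 steps of this class counted, the median of the shifts is +0.7 kcal/mol, and +0.1 kcal/mol to +1.2 kcal/mol is the span of eight in ten; this step belongs to those counted and lies within that span.

Where a further step of this class comes in, the barrier in the conductor-like model of toluene is estimated as the one in the gas phase plus 0.7 kcal/mol, the margin being 0.6 kcal/mol, the farthest that the span runs from its median; the margin speaks of the shift alone and leaves open whether the continuum model is right; the margin of this class is larger than half of its median shift (0.6 kcal/mol against 0.7 kcal/mol): in eight of ten counted steps the barrier shifts the same way, by +0.1 kcal/mol at one end and +1.2 kcal/mol at the other.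

Taking this step as the case, 15.2 kcal/mol plus 0.7 kcal/mol is 15.9 kcal/mol; computed in the conductor-like model of toluene, the barrier is 15.6 kcal/mol, a distance of 0.3 kcal/mol, inside the margin; without the 0.7 kcal/mol of the rule the gap is 0.4 kcal/mol. On the same geometries the more reliable ωB97M-V/def2-TZVP gives this step a gas-phase barrier of 29.0 kcal/mol.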